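I start from the drawing: `CCC[N+:2]#[C-:7].CS[c:11]1[n:6][n:4][c:8](SC)[n:5][n:10]1>>CCC[N:2]=[C:7]1[C@:11]2(SC)[N:6]=[N:4][C@@:8]1(SC)[N:5]=[N:10]2`. C7 is the terminal carbon of the isocyanide. Its one neighbour is N2, and N2 carries the propyl chain. The tetrazine ring has six atoms. C11 and C8 sit across that ring from each other, and each carries a methylthio group. N6 and N10 flank C11. N4 and N5 flank C8. Two bonds must form: C7-C11 and C7-C8. Both end on C7, so one carbon bridges the ring. N4-N6 and N10-N5 each rise to a double bond. C11-N6, C11-N10, C8-N4 and N5-C8 each drop to a single bond, and N2-C7 drops from a triple to a double bond. The step drawn here, read from left to right, is a [4+1] cycloaddition of an isocyanide to a 1,2,4,5-tetrazine.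

How hard should that be? The forecaster reasoned that the four ring nitrogens left the ring short of electrons. It reasoned that C7 could donate into the ring's empty orbital and accept electrons back. It expected a low barrier, because C7 should need only slight distortion. And the energy of the whole step? The forecaster reasoned that two strong carbon-carbon bonds should outweigh the weak stabilisation lost from the ring. It expected the tight bicyclic product to give some of that back, and it judged the step clearly downhill all the same.

I need a number now. The level is ωB97M-V/def2-TZVP//B3LYP-D3(BJ)/def2-SVP in the gas phase, the energies are given in electronic energy and a barrier is counted from the separated molecules, unless something else is named. For the saddle point the calculation gives a 19.1 kcal/mol barrier in electronic energy above the separated molecules at ωB97M-V/def2-TZVP//B3LYP-D3(BJ)/def2-SVP in the gas phase. The blind forecast of 14.0 kcal/mol for the barrier in electronic energy above the separated molecules at ωB97M-V/def2-TZVP//B3LYP-D3(BJ)/def2-SVP in the gas phase was 5.1 kcal/mol too low.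

That is one barrier in one kind of energy. I go through the others in turn. Zero-point energy is the vibrational energy that a molecule keeps even at absolute zero. With that term I arrive at a 19.7 kcal/mol barrier in electronic energy with zero-point energy above the separated molecules at ωB97M-V/def2-TZVP//B3LYP-D3(BJ)/def2-SVP in the gas phase. Enthalpy comes next, and I find a 19.4 kcal/mol barrier in enthalpy above the separated molecules at ωB97M-V/def2-TZVP//B3LYP-D3(BJ)/def2-SVP in the gas phase. Free energy is my next stop, and there I find a 31.1 kcal/mol barrier in free energy (harmonic, 1 atm) above the separated molecules at ωB97M-V/def2-TZVP//B3LYP-D3(BJ)/def2-SVP in the gas phase. Then I change the treatment of the low modes and arrive at a 32.8 kcal/mol barrier in free energy (low modes after Grimme, 1 atm) above the separated molecules at ωB97M-V/def2-TZVP//B3LYP-D3(BJ)/def2-SVP in the gas phase. Now I change the standard state. The harmonic treatment then gives a 29.2 kcal/mol barrier in free energy (harmonic, 1 M) above the separated molecules at ωB97M-V/def2-TZVP//B3LYP-D3(BJ)/def2-SVP in the gas phase. The Grimme treatment gives a 30.9 kcal/mol barrier in free energy (low modes after Grimme, 1 M) above the separated molecules at ωB97M-V/def2-TZVP//B3LYP-D3(BJ)/def2-SVP in the gas phase.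

Now I hold the geometries fixed and change the method. Level after level on the same structures (the saddle point and the minima on both sides, from B3LYP-D3(BJ)/def2-SVP), the barrier in electronic energy above the separated molecules in the gas phase reads 15.6 kcal/mol at B3LYP-D3(BJ)/def2-SVP, 19.6 kcal/mol at B3LYP-D3(BJ)/def2-TZVP, 15.4 kcal/mol at M06-2X/6-31G(d) and 19.1 kcal/mol at ωB97M-V/def2-TZVP. I set each against the geometry's own method. Going from B3LYP-D3(BJ)/def2-SVP to B3LYP-D3(BJ)/def2-TZVP//B3LYP-D3(BJ)/def2-SVP, in electronic energy in the gas phase, raises the barrier, counted from the separated molecules, by 4.0 kcal/mol. Going from B3LYP-D3(BJ)/def2-SVP to M06-2X/6-31G(d)//B3LYP-D3(BJ)/def2-SVP, in electronic energy in the gas phase, moves the barrier, counted from the separated molecules, by 0.2 kcal/mol: the two values count as about the same.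

Where does the step lead? The path ends at a 6.7 kcal/mol reaction energy in electronic energy between the minima at the two ends of the path at ωB97M-V/def2-TZVP//B3LYP-D3(BJ)/def2-SVP in the gas phase. The geometry's own method has an 11.6 kcal/mol reaction energy in electronic energy between the minima at the two ends of the path at B3LYP-D3(BJ)/def2-SVP in the gas phase. The separate molecules show a -0.1 kcal/mol reaction energy in electronic energy between the separate, relaxed molecules of the two sides at ωB97M-V/def2-TZVP//B3LYP-D3(BJ)/def2-SVP in the gas phase. The blind forecast of -30.0 kcal/mol for the reaction energy in electronic energy between the separate, relaxed molecules of the two sides at ωB97M-V/def2-TZVP//B3LYP-D3(BJ)/def2-SVP in the gas phase was 29.9 kcal/mol too low.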